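`C/[C:5](O[CH:4]=O)=[CH:3]\N`

Which bonds have to be made and broken at C3, C4, C5 and H4 in this reaction: `C/[C:5](O[CH:4]=O)=[CH:3]\N>>C[C@@:5]1([CH2:3]N)O[C:4]1=O`? A carbon-carbon bond forms, a carbon-hydrogen bond forms, a carbon-hydrogen bond breaks and a carbon-carbon double bond becomes a single bond: this pattern the step shares with the other members of its class, steps that start from one molecule, all from a public data set, all recomputed at one level. Membership goes by the changing bonds and by which of them share an atom, not by what else the molecule bears; the largest member has 9 non-hydrogen atoms. Now to the atoms themselves. What do you have at the start? You have `C/[C:5](=[CH:3]\N)O[CH:4]=O`, an open chain built around the double bond between C5 and C3. C5 carries a methyl group and an oxygen atom, and that oxygen is the ester oxygen of a formate group. C3 carries an amino group and one hydrogen. The formate carbon is C4: it bears its carbonyl oxygen, the ester oxygen and H4. Where does H4 end up? On C3: C3-H4 forms and C4-H4 breaks. C5-C3 drops to a single bond, and C5-C4 forms as the second new bond. What links these atoms at the saddle point? C3, H4, C4 and C5 form a ring of four atoms. And what do you get? You get `C[C@@:5]1([CH2:3]N)O[C:4]1=O`, with a new ring of three atoms: C5, C4 and the ester oxygen. C4 bears its carbonyl oxygen in that ring, C5 bears the methyl group and an aminomethyl group, and C3 bears the amino group and two hydrogens, the former H4 among them. Measured from the minimum at the reactant end of the path, the two barriers share one level, B3LYP-D3(BJ)/def2-SVP in the gas phase, which also gave geometries and harmonic frequencies; in this class one molecule passes through the saddle point. Zero-point energy is what a molecule's vibrations keep at absolute zero; a barrier takes in its change from starting point to saddle point. For this step the calculation gives 82.7 kcal/mol in electronic energy and 79.4 kcal/mol with zero-point energy: its correction is -3.3 kcal/mol. Four in five of 53 counted steps of the class show a correction from -4.1 kcal/mol to -2.7 kcal/mol, median -3.5 kcal/mol; this step's correction lies inside that range. An estimate for a further step of the class: its electronic barrier with 3.5 kcal/mol taken off, give or take 0.8 kcal/mol; at least four counted steps in five bear that out. Applied here the rule yields 79.2 kcal/mol, the calculation 79.4 kcal/mol; that leaves 0.2 kcal/mol, which is inside the margin.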